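`O=[C:1]=[CH:5]Cl.C1CO[CH:3]=[CH:9]C1>>O=[C:1]1[C@H:5](Cl)[C@H:9]2CCCO[C@@H:3]12`

`O=[C:1]=[CH:5]F.C1CO[CH:3]=[CH:9]C1>>O=[C:1]1[C@H:5](F)[C@H:9]2CCCO[C@@H:3]12`

The two reactions shown share their class: either one, taken from left to right as drawn, is a [2+2] cycloaddition of a ketene with an alkene to a cyclobutanone.

The single change between the two structures is the group on C5: the chloro member carries chlorine there, the fluoro member fluorine. On the left-hand side of each reaction stand two molecules. One is a ketene, with C5 joined by a double bond to C1, and C1 joined by a double bond to oxygen. The other is a six-membered ring holding one oxygen atom, with C3 and C9 as the two carbons of its double bond; C3 is the carbon bonded to the ring oxygen. On the right-hand side of each reaction stands one molecule, a cyclobutanone fused to the six-membered ring along C3-C9. Its four-membered ring runs C1, C5, C9, C3, with C1 as the carbonyl carbon. The right-hand side has two bonds that the left-hand side lacks: C5-C9 and C1-C3 form. No bond is gone outright: C1-C5 drops to a single bond, and C3-C9 drops to a single bond. The changed group stands directly on C5 on both sides, on an atom whose bonds change, and on the right-hand side that atom is a member of the four-membered ring, next to C1 and C9.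

One definition serves both members: right-hand side less left-hand side, taken between the separate, relaxed molecules of the two sides; reactants and products keep their gas-phase structures, and the solvent model is applied to these in a single-point calculation; only the medium changes; the reaction energies stay electronic and at B3LYP-D3(BJ)/def2-SVP; a difference of 1.0 kcal/mol or less is too close to call; above that, the lower reaction energy is the more negative or less positive one.

The chloro member has a reaction energy of -27.1 kcal/mol in the gas phase, the fluoro member one of -33.7 kcal/mol: a difference of 6.6 kcal/mol, and the fluoro member lies lower.

In a conductor-like polarizable continuum model of acetonitrile the reaction energy of the chloro member is -29.1 kcal/mol and that of the fluoro member -35.4 kcal/mol, so that the fluoro member lies 6.3 kcal/mol lower.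

The fluoro member's reaction energy less the chloro member's equals the energy of an exchange on paper, in which the fluoro member's reaction runs forwards and the chloro member's backwards.

Putting the conductor-like model of acetonitrile in place of the gas phase shifts the chloro member's reaction energy by -2.0 kcal/mol and the fluoro member's by -1.7 kcal/mol; the difference reads -6.6 kcal/mol in the gas phase and -6.3 kcal/mol in the conductor-like model of acetonitrile and so changes by 0.3 kcal/mol.

The count for this class covers 40 pairs built from 53 reactions: the median sizes are 1.5 kcal/mol for the shift of a reaction energy and 0.5 kcal/mol for the change of a difference; in eight pairs out of ten the change stays at 0.8 kcal/mol or less; a lower member can be named in the gas phase in 36 pairs: in the conductor-like model of acetonitrile the same member is lower in 36, the other in none, and the call is too close in none; the pairs counted for the class include this pair.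

For one more pair from the class, the difference in the conductor-like model of acetonitrile can be put equal to the one in the gas phase, a rule that is off by 0.8 kcal/mol or less eight times out of ten; the lower member stays the lower in 36 of 36 pairs that can be ranked; for a single reaction energy the median shift is 1.5 kcal/mol: at least twice a difference's 0.5 kcal/mol; the counts compare one setting with the other and give no verdict on the continuum model.

For this pair the rule is off by 0.3 kcal/mol, a miss within the 0.8 kcal/mol that covers eight pairs in ten; the fluoro member stays the lower member, in the gas phase and in the conductor-like model of acetonitrile.

How often such an estimate holds was counted on some computed cases of the class; for further cases it may hold less often.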